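`CC(=O)/[CH:5]=[N+:6](\C)[CH2-:3].N#C/[CH:2]=[CH:7]\C#N`

The forecaster judged at once that the two carbon ends, C3 and C5, would behave very differently. The step drawn here, read from left to right, is a 1,3-dipolar cycloaddition of an azomethine ylide to an alkene. Partner A is `[CH2-:3]/[N+:6](C)=[CH:5]/C(C)=O`, which bears C3, C5 and N6, and partner B is `N#C/[CH:2]=[CH:7]\C#N`, which bears C2 and C7. C3 is a bare methylene end, C5 carries the acetyl group, and C2 and C7 each carry a cyano group. The new bonds C5-C2 and C3-C7 form in this step. The product is drawn with a five-membered ring that holds one nitrogen.

How long should the two forming bonds be at the transition state? The forecaster reasoned that C3 should be the most nucleophilic carbon of partner A, with a negative charge and no group to stabilise it. It expected the acetyl group to spread charge from C5 into the carbonyl and to leave that end less nucleophilic. The forecaster argued that C2 and C7 should be electronically equivalent, so that partner A alone would decide the difference. C3-C7 was therefore expected to be the shorter of the two.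

How high should the climb be? The forecaster reasoned that the frontier gap between these partners should be small. It also expected the acetyl group to dampen partner A somewhat.

Where on the path should the saddle point lie? The forecaster concluded that a strongly exothermic step should have an early saddle point, with both forming bonds still long.

Now to the calculation and the two lengths. The optimised structure has C5-C2 at 2.47 Å at the transition state. The forecast of 2.55 Å for C5-C2 was 0.08 Å too long, which counts as a hit. For the other forming bond it has C3-C7 at 2.29 Å. The forecast of 2.20 Å for C3-C7 was 0.09 Å too short, which counts as a hit. The product end of the path has C5-C2 at 1.59 Å at the product end of the path and C3-C7 at 1.58 Å.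

The bond orders are of Wiberg's kind, in the IAO basis and the charges are IAO charges, at B3LYP-D3(BJ)/def2-SVP. How far have the bonds come at the saddle point? The two forming bonds show a C5-C2 bond order of 0.24 at the transition state and a C3-C7 bond order of 0.31. Inside the partners the computed values are a C2-C7 bond order of 1.44 and a C3-N6 bond order of 1.38. C5-C2 has covered 19% of the way to its product bond order, and C3-C7 has covered 26% of the way to its product bond order. On average the two forming bonds stand at 23% of their change in bond order, with a synchronicity of 0.83 at the transition state. Along the path the bonds change in one stage. The blind forecast that the transition state would be early holds: the saddle point is early.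

What does the step cost in energy? Barriers are counted from the complex of the two partners; unless something else is named they are given in electronic energy, in the gas phase, at ωB97M-V/def2-TZVP//B3LYP-D3(BJ)/def2-SVP. The whole step comes out with a -45.6 kcal/mol reaction energy in electronic energy between the minima at the two ends of the path at ωB97M-V/def2-TZVP//B3LYP-D3(BJ)/def2-SVP in the gas phase. On the frontier orbitals, the gap from the HOMO of partner A to the LUMO of partner B at B3LYP-D3(BJ)/def2-SVP, 2.0 eV, is smaller than the gap from the HOMO of partner B to the LUMO of partner A at B3LYP-D3(BJ)/def2-SVP, 7.0 eV. For the shapes at the saddle point, the electronic distortion energy of partner A at B3LYP-D3(BJ)/def2-SVP in the gas phase, 8.4 kcal/mol, is larger than that of partner B, 6.1 kcal/mol. Between those two shapes the calculation has an electronic interaction energy of -24.3 kcal/mol between the two distorted partners at the transition state at B3LYP-D3(BJ)/def2-SVP in the gas phase. The height of the step is a barrier of 1.5 kcal/mol in electronic energy above the complex of the two partners at ωB97M-V/def2-TZVP//B3LYP-D3(BJ)/def2-SVP in the gas phase. The blind forecast of 9.5 kcal/mol for the barrier in electronic energy above the complex of the two partners at ωB97M-V/def2-TZVP//B3LYP-D3(BJ)/def2-SVP in the gas phase was 8.0 kcal/mol too high.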